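Let us start with what is on the board. We have `N#C[C:4]1=[CH:9]CCCC1`: the cyano group sits on C4, and C9 carries a hydrogen. Facing it we have `C[C:3](=[O:5])[O:1][OH:2]`, in which C3 bears the methyl group, the carbonyl oxygen O5 and O1, and O1 is joined to O2, which holds H2. We write the step as `N#C[C:4]1=[CH:9]CCCC1.C[C:3](=[O:5])[O:1][OH:2]>>N#C[C@:4]12CCCC[C@H:9]1[O:2]2.C[C:3]([OH:5])=[O:1]`. Reading across, C4-O2 and C9-O2 form, O2-O1 and O2-H2 break, and H2-O5 forms.

Now we make one change. We swap the methyl group on C3 for a trifluoromethyl group, and we get `[O:5]=[C:3]([O:1][OH:2])C(F)(F)F`. The alkene stays as it is. C3 neither gains nor loses a bond as drawn, but it stands next to O1 and O5, and both of those do. O2 lies beyond O1.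

What should this swap do? The forecaster reasoned that the trifluoromethyl group would withdraw electron density from C3, and that O2 would become a more electrophilic oxygen. The forecaster thought that a methyl group would be mildly donating. The forecaster argued that the cyano group on C4 would make the alkene a poorer nucleophile. With such a partner the electrophilicity of the oxidant should dominate the barrier. The forecaster expected the trifluoromethyl member to have the lower barrier and guessed a size for the gap.

Here the level is ωB97M-V/def2-TZVP//B3LYP-D3(BJ)/def2-SVP in the gas phase, energies are told in electronic energy and a barrier is measured from the separated molecules, save where something else is named. Direction first: the blind forecast that the trifluoromethyl member would have the lower barrier holds: the barrier in electronic energy above the separated molecules at ωB97M-V/def2-TZVP//B3LYP-D3(BJ)/def2-SVP in the gas phase for the trifluoromethyl member, 20.6 kcal/mol, is lower than that for the methyl member, 26.8 kcal/mol. The blind forecast of 5.0 kcal/mol for the gap by which the trifluoromethyl member would lie below the other, both barriers taken in electronic energy above the separated molecules at ωB97M-V/def2-TZVP//B3LYP-D3(BJ)/def2-SVP in the gas phase, came out 1.2 kcal/mol too small, which counts as a hit. Side by side, the barrier in electronic energy above the separated molecules at ωB97M-V/def2-TZVP//B3LYP-D3(BJ)/def2-SVP in the gas phase of the methyl member lies 6.2 kcal/mol above that of the trifluoromethyl member.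

We go now to the two transition states and take the bonds one at a time. Before we read how far each bond has come, we fix our terms: bond orders are Wiberg bond orders in the IAO basis, at B3LYP-D3(BJ)/def2-SVP. O5 hangs directly on C3, and the atom that reaches it is H2. H2-O5 at the transition state of the methyl member, 1.59 Å, is shorter than that bond at the transition state of the trifluoromethyl member, 1.71 Å. O1, the other neighbour of C3, brings us to O2-O1, and O2 brings us to O2-H2. The two members are about the same in the O2-H2 distance, the O2-O1 distance, the mean share of their change in bond order that the several forming and breaking bonds have made and the synchronicity, all at the transition state.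

Now the two bonds to the alkene carbons, C4 with its cyano group and C9 with its hydrogen. C4-O2 at the transition state of the methyl member, 2.21 Å, is longer than that bond at the transition state of the trifluoromethyl member, 2.15 Å, and C9-O2 at the transition state of the trifluoromethyl member, 2.03 Å, is longer than that bond at the transition state of the methyl member, 1.89 Å.

Inside each member we can now ask how the bonds stand against one another. At the transition state of the methyl member, C4-O2 is less advanced than C9-O2, and at the transition state of the methyl member, O2-O1 and C9-O2 are about equally far along. At the transition state of the trifluoromethyl member, O2-O1 is further along than C4-O2, and at the transition state of the trifluoromethyl member, H2-O5 is less advanced than C4-O2. On where the saddle points sit along the path, the transition state is early in both members.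

At the end of the path O2 bridges C4 and C9, and O5 holds the former H2. For the energy of that whole step, the reaction energy in electronic energy between the separate, relaxed molecules of the two sides at ωB97M-V/def2-TZVP//B3LYP-D3(BJ)/def2-SVP in the gas phase for the methyl member, -46.9 kcal/mol, is higher than that for the trifluoromethyl member, -50.4 kcal/mol.

Does the H2-O5 distance at the transition state go with the barrier here?

In this pair the lower barrier in electronic energy above the separated molecules at ωB97M-V/def2-TZVP//B3LYP-D3(BJ)/def2-SVP in the gas phase goes with the longer H2-O5 distance at the transition state.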